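`C=[N:6][C@H:1](N)[N:7](C)[CH:3]=C`

Notes to self: the bonds to make and break run among C1, C3, N6 and N7 in `C=[N:6][C@H:1](N)[N:7](C)[CH:3]=C>>C/[N:7]=[CH:1]/N.C=[N:6][CH:3]=C`. In this step, as in every member of its class, a carbon-nitrogen bond forms, two carbon-nitrogen bonds break and a carbon-nitrogen single bond becomes a double bond; the members are steps that start from one molecule, all from a public data set and recomputed here. For the class it counts which bonds change and which of them share an atom, nothing else in the molecule; no member has more than 10 non-hydrogen atoms.

Start with the reactant, `C=[CH:3][N:7](C)[C@@H:1](N)[N:6]=C`, a single open-chain molecule built around C1. C1 is a stereocentre: it carries one hydrogen, an amino group and two further nitrogens, N6 and N7. N6 is an imine nitrogen, singly bonded to C1 and doubly bonded to a methylene carbon. N7 is a tertiary amine nitrogen, and its three substituents are C1, a methyl group and C3. C3 is the inner carbon of a vinyl group, with one hydrogen and a double bond to a terminal methylene. In the reactant, C3 and N6 are joined only through N7 and C1, a path of three bonds.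

Now the changes. C3-N6 forms and N7-C3 breaks, which hands the vinyl group from N7 to N6. C1-N6 breaks as well, and C1-N7 rises to a double bond. At the saddle point the reacting atoms C1, N6, C3 and N7 form a ring of four atoms. Two molecules come out: `C/[N:7]=[CH:1]/N`, where N7 now bears the methyl group and a double bond to C1, and `C=[CH:3][N:6]=C`, where N6 now bears C3 and its methylene carbon.

Counted from the minimum at the reactant end of the path: electronic energies, gas phase, geometries from B3LYP-D3(BJ)/def2-SVP throughout. At B3LYP/def2-SVP this step's barrier is 63.7 kcal/mol, at B3LYP-D3(BJ)/def2-SVP 63.9 kcal/mol: a move by +0.2 kcal/mol. For that change the class's median is -0.7 kcal/mol over 162 steps computed alike; eight of ten lie between -1.6 kcal/mol and +0.2 kcal/mol; this step lies at the upper edge of that span. Here the allowance outweighs the class's median move, -0.7 kcal/mol; for a next step computed alike expect the barrier at B3LYP-D3(BJ)/def2-SVP within 0.9 kcal/mol of its barrier at B3LYP/def2-SVP plus the class's median: in the class itself that held for eight of ten or more of the steps. This step's own barriers, 63.7 kcal/mol at B3LYP/def2-SVP and 63.9 kcal/mol at B3LYP-D3(BJ)/def2-SVP, differ by 0.2 kcal/mol; the sum with the median, 63.0 kcal/mol, is 0.9 kcal/mol off, within the allowance; here the barrier at B3LYP/def2-SVP taken as it is lies nearer than the sum. This step is itself among the 162 steps counted.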